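Student: When someone quotes "the barrier" for this cycloaddition, which number do they mean?

Tutor: Let us begin with the structures. In `CC[C:5]#[N+:3][CH2-:9]` the carbon C5 carries an ethyl group and is triply bonded to N3, which bears the formal positive charge; the methylene end C9 bears the formal negative charge. In `FC(F)(F)[C:4]#[CH:8]` the trifluoromethyl group stands on C4, while C8 carries only a hydrogen. C5-C8 forms and C9-C4 forms, which gives the ring of `CC[C:5]1=[N:3][CH2:9][C:4](C(F)(F)F)=[CH:8]1`. That ring has five members as drawn.

From the structures alone, a forecaster reasoned that the dipole should hand electron density readily to an alkyne whose empty orbital the trifluoromethyl group would pull down, so that the barrier should be small. It reasoned further that joining C9 to the substituted C4 would run slightly against the polarisation of the alkyne, so that the barrier should not vanish altogether; that premise is probably mistaken, since the nucleophilic end of such a dipole is usually the nitrile carbon, here C5, which joins the electrophilic C8. For the reaction energy, the forecaster argued that trading a triple bond and a high-energy dipole for two new carbon-carbon single bonds should release a great deal of energy.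

Now we need a convention: energies are given in electronic energy at ωB97M-V/def2-TZVP//B3LYP-D3(BJ)/def2-SVP in the gas phase, unless something else is named, and a barrier is counted from the separated molecules. For this saddle point the calculation finds a 0.8 kcal/mol barrier in electronic energy above the separated molecules at ωB97M-V/def2-TZVP//B3LYP-D3(BJ)/def2-SVP in the gas phase. On the height of the climb, the blind forecast of 7.0 kcal/mol for the barrier in electronic energy above the separated molecules at ωB97M-V/def2-TZVP//B3LYP-D3(BJ)/def2-SVP in the gas phase was 6.2 kcal/mol too high. The product side lies at a -104.3 kcal/mol reaction energy in electronic energy between the separate, relaxed molecules of the two sides at ωB97M-V/def2-TZVP//B3LYP-D3(BJ)/def2-SVP in the gas phase. The blind forecast of -76.0 kcal/mol for the reaction energy in electronic energy between the separate, relaxed molecules of the two sides at ωB97M-V/def2-TZVP//B3LYP-D3(BJ)/def2-SVP in the gas phase was 28.3 kcal/mol too high.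

The same saddle point can be quoted in other kinds of energy. With vibrations at rest included, going from electronic energy to electronic energy with zero-point energy at B3LYP-D3(BJ)/def2-SVP in the gas phase moves the barrier, counted from the separated molecules, by 0.8 kcal/mol, which counts as about the same. One kind further, going from electronic energy to enthalpy at B3LYP-D3(BJ)/def2-SVP in the gas phase moves the barrier, counted from the separated molecules, by 0.6 kcal/mol, which counts as about the same. The free energy comes next: going from electronic energy to free energy (harmonic, 1 atm) at B3LYP-D3(BJ)/def2-SVP in the gas phase raises the barrier, counted from the separated molecules, by 11.7 kcal/mol. The quoted value is then a 12.5 kcal/mol barrier in free energy (harmonic, 1 atm) above the separated molecules at ωB97M-V/def2-TZVP//B3LYP-D3(BJ)/def2-SVP in the gas phase.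

The treatment of low modes after Grimme lets each vibration's entropy lie between that of a harmonic oscillator and that of a free rotor, closer to the rotor the softer the vibration is, while zero-point energy and enthalpy stay harmonic. With it one obtains a 13.6 kcal/mol barrier in free energy (low modes after Grimme, 1 atm) above the separated molecules at ωB97M-V/def2-TZVP//B3LYP-D3(BJ)/def2-SVP in the gas phase. Changing the standard state as well leads to an 11.7 kcal/mol barrier in free energy (low modes after Grimme, 1 M) above the separated molecules at ωB97M-V/def2-TZVP//B3LYP-D3(BJ)/def2-SVP in the gas phase, and the harmonic counterpart is a 10.6 kcal/mol barrier in free energy (harmonic, 1 M) above the separated molecules at ωB97M-V/def2-TZVP//B3LYP-D3(BJ)/def2-SVP in the gas phase.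

Last comes the level of theory: on the geometries optimised at B3LYP-D3(BJ)/def2-SVP, the saddle point's and those of the minima on both sides, the barrier in electronic energy above the separated molecules in the gas phase comes to -1.9 kcal/mol at B3LYP-D3(BJ)/def2-SVP, -0.5 kcal/mol at M06-2X/6-311+G(d,p), 0.8 kcal/mol at M06-2X/def2-TZVP, -1.1 kcal/mol at PBE0-D3(BJ)/def2-TZVP and 0.8 kcal/mol at ωB97M-V/def2-TZVP. Taking the shifts one at a time, set against B3LYP-D3(BJ)/def2-SVP, PBE0-D3(BJ)/def2-TZVP//B3LYP-D3(BJ)/def2-SVP moves the barrier, counted from the separated molecules, by 0.8 kcal/mol, which counts as about the same, both in electronic energy in the gas phase. With the next functional, set against B3LYP-D3(BJ)/def2-SVP, M06-2X/6-311+G(d,p)//B3LYP-D3(BJ)/def2-SVP raises the barrier, counted from the separated molecules, by 1.3 kcal/mol, both in electronic energy in the gas phase. In its other basis, set against B3LYP-D3(BJ)/def2-SVP, M06-2X/def2-TZVP//B3LYP-D3(BJ)/def2-SVP raises the barrier, counted from the separated molecules, by 2.7 kcal/mol, both in electronic energy in the gas phase.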